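Start with what sits on the reacting atoms in `C[C:4]#[N+:5][N-:8][C:2](C1CCCC1)=[CH2:3]>>C[C:4]1=[N:5][N:8]=[C:2](C2CCCC2)[CH2:3]1`: a methyl group on C4, a cyclopentyl group on C2, and two hydrogens on C3, which is a methylene end. The step drawn here, read from left to right, is a 1,5-electrocyclisation of an N-vinyl nitrile imine.

Walking along the reactant, `[CH2:3]=[C:2]([N-:8][N+:5]#[C:4]C)C1CCCC1`, the five labelled atoms make an open chain: C4, N5, N8, C2, C3. C4 carries the methyl group and a triple bond to N5. N5 bears a formal plus charge and has two neighbours, C4 and N8, with a single bond to N8. N8 bears a formal minus charge, has no hydrogen, and its two neighbours are N5 and C2. C2 is the vinyl carbon attached to N8: it carries the cyclopentyl group and a double bond to C3. C3 has C2 as its one heavy neighbour. The cyclopentyl ring is saturated, and neither it nor the methyl carbon takes part in any bond change as drawn; both groups stay on the carbons they started on.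

The two ends of the chain are C4 and C3, and these are the atoms that must join. C4-C3 forms, the one new bond of the step. C4-N5 drops to a double bond. C2-C3 drops to a single bond. N8-C2 rises to a double bond. Nothing breaks as drawn: apart from the new bond, every change here is a change of order.

What is new in the product, `C[C:4]1=[N:5][N:8]=[C:2](C2CCCC2)[CH2:3]1`, is a five-membered ring, with C3 now a methylene linking C4 and C2, and the formal charges are gone.

Counted from the reactant at its lowest located minimum; in this class one molecule passes through the saddle point; all at B3LYP-D3(BJ)/def2-SVP in the gas phase, the geometries and harmonic frequencies too. The energy that vibrations keep at absolute zero, the zero-point energy, differs between starting point and saddle point: that difference is added. In electronic energy 17.9 kcal/mol, with zero-point energy 17.1 kcal/mol: this reaction's correction comes to -0.8 kcal/mol. Over 99 counted reactions of the class: a median of -0.7 kcal/mol, -0.8 kcal/mol to -0.5 kcal/mol for four in five. For a further reaction of the class: its electronic barrier less 0.7 kcal/mol, margin 0.2 kcal/mol: enough in at least four of five counted reactions. Here: 17.2 kcal/mol with the median correction, 17.1 kcal/mol by the calculation: 0.1 kcal/mol apart, inside the margin.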